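Which bonds have to be made and broken in the step `CCC[C-:3]([CH:9]=[CH2:8])[N+:7]#[C:4]C>>CCC[C:3]1=[CH:9][CH2:8][C:4](C)=[N:7]1`, and what barrier does the calculation give for it?

The step drawn here, read from left to right, is a 1,5-electrocyclisation of a C-vinyl nitrile ylide.

The bond that has to be made is C4-C8, and no bond in the drawing has to be broken outright. C3-C9 rises to a double bond, and C9-C8 drops to a single bond. The reactant is an open chain with no ring and a pair of formal charges: C3 carries the negative charge and N7 the positive one, and these two atoms are directly bonded. C3 has three substituents: a propyl group, the vinyl group and N7. The vinyl group is attached to C3 through C9, which bears one hydrogen, and it ends in C8, a methylene end with two hydrogens. N7 has a triple bond to C4, and C4 bears a methyl group. The chain therefore runs C8, C9, C3, N7, C4, five atoms in a row, and C4-C8 joins its two ends. The propyl and methyl groups take no part in the bonds that change.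

The product has no formal charges and holds a five-membered ring of C3, C9, C8, C4 and N7. New in it are the ring bond C4-C8, a double bond C3-C9 with the propyl group on C3, and a double bond from C4 to N7 with the methyl group on C4.

Gas phase, electronic energies, barriers from the reactant at its lowest located minimum; the geometries come from B3LYP-D3(BJ)/def2-SVP.

The barrier of this step: 14.0 kcal/mol at B3LYP/def2-SVP; 12.6 kcal/mol at B3LYP-D3(BJ)/def2-SVP; the move, -1.4 kcal/mol.

In its class, 66 steps computed alike, the same change comes to -0.8 kcal/mol in the median and to between -1.5 kcal/mol and -0.2 kcal/mol in eight of ten: this step lies inside that span.

The barrier at B3LYP/def2-SVP with the class's median added came within 0.7 kcal/mol of the barrier at B3LYP-D3(BJ)/def2-SVP in eight of ten or more of these steps: allow for as much on a next step of the class.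

For this step the sum is 13.2 kcal/mol and the barrier at B3LYP-D3(BJ)/def2-SVP 12.6 kcal/mol: 0.6 kcal/mol apart, within the allowance; without the median added the miss is 1.4 kcal/mol; this step is itself among the 66 steps counted.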